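On seeing the two structures, the forecaster pictured a single transition state in which a formyl hydrogen crosses to the nitrogen of the second molecule while the formyl carbon attacks the carbon next to that nitrogen. The structures as drawn say what has to happen. In `CC(=O)ON[CH:6]=O.O=[C:4]=[NH:9]>>CC(=O)ON[C:6](=O)[C:4](=O)[NH2:9]` the bond C6-H6 breaks, the bond N9-H6 forms and the bond C6-C4 forms, and the product `CC(=O)ON[C:6](=O)[C:4]([NH2:9])=O` carries two carbonyl carbons joined directly to one another. The reacting atoms C6, H6, N9 and C4 make up a ring of four atoms at the transition state.

The forecaster reasoned that such a four-centre arrangement should be costly, because the orbitals of the breaking and forming bonds would overlap poorly. It reasoned that the substituents would help only a little. The group on C6 was thought to leave that carbon a poor nucleophile, while C4 was expected to be electrophilic and N9 was expected to accept the hydrogen readily. The forecaster assumed a stabilised product that should pull the transition state toward the reactants, but it reasoned that the cost of breaking a strong formyl bond to hydrogen would offset this pull. The position expected was therefore central. For the geometry the forecaster expected a clearly stretched C6-H6 and an N9-H6 contact that would still be clearly longer than in the product.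

To name the two molecules, partner A is `CC(=O)ON[CH:6]=O`, which bears C6 and H6, and partner B is `[NH:9]=[C:4]=O`, which bears C4 and N9. The hydrogen is the natural place to begin with the geometry. In the optimised structures the bond that gives it up starts with C6-H6 at 1.12 Å at the reactant end of the path and reaches C6-H6 at 1.45 Å at the transition state. On this length, the forecast of 1.38 Å for C6-H6 came out 0.07 Å too short, which counts as a hit. The bond that receives the hydrogen has N9-H6 at 1.27 Å, and the path ends with N9-H6 at 1.01 Å at the product end of the path. The blind forecast of 1.32 Å for N9-H6 at the transition state came out 0.05 Å too long, which counts as a hit. The carbon-carbon contact completes the ring, with C6-C4 at 2.16 Å and C6-C4 at 1.55 Å at the product end of the path. The motion across the saddle point is characterised by a single imaginary frequency of 2086i cm-1. Within that mode, C6-H6 makes up 60% of the stretching of the three forming and breaking bonds in the imaginary mode, and N9-H6 makes up 39% of the stretching of the three forming and breaking bonds in the imaginary mode.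

Lengths alone do not tell how much bonding has been exchanged, and for that the bond orders are needed; by bond order is meant the Wiberg bond order in the IAO basis, by charge the IAO charge. At the saddle point, C6-H6 has covered 62% of the way to its product bond order at the transition state. For the bond to nitrogen, N9-H6 has covered 46% of the way to its product bond order, and for the bond between the carbons, C6-C4 has covered 28% of the way to its product bond order. Over the whole set, the three forming and breaking bonds have made 45% of their change in bond order on average. As to where the saddle point lies along the path, the blind forecast that the transition state would be central holds: this is a central transition state.

The remaining question is the height of the saddle point. For the energies, the level is B3LYP-D3(BJ)/def2-SVP in the gas phase and the energies are given in electronic energy, unless something else is named; a barrier is counted from the separated molecules. Each molecule has to be deformed on the way to the four-atom ring, and the deformed molecules then act on one another. In the decomposition, the 30.1 kcal/mol of electronic energy to distort partner A, the 23.8 kcal/mol of electronic energy to distort partner B and the electronic interaction energy of 9.8 kcal/mol between them add up to the barrier of 63.7 kcal/mol in electronic energy above the separated molecules at B3LYP-D3(BJ)/def2-SVP in the gas phase. With regard to this height, the blind forecast of 40.0 kcal/mol for the barrier in electronic energy above the separated molecules at B3LYP-D3(BJ)/def2-SVP in the gas phase came out 23.7 kcal/mol too low.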